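Two bonds have to be made in `C[N+:8](=[CH2:6])[CH2-:3].CCC[CH:4]=[CH2:1]>>CCC[C@H:4]1[CH2:3][N:8](C)[CH2:6][CH2:1]1`: C6-C1 and C3-C4 are the new bonds. Nothing is cut through, since every pair of atoms joined on the left stays joined on the right. What the drawing does show is a change inside each reactant. C6-N8 drops to a single bond. C1-C4 drops to a single bond.

On the left, N8 carries a methyl group and a formal positive charge, and it stands between C6 and C3. C6 is a methylene end joined to N8 by a double bond; C3 is a methylene end joined to N8 by a single bond, and it carries the formal negative charge. In the alkene, C1 is the methylene end and C4 bears the propyl group. On the right, the formal charges are gone: N8 is a neutral nitrogen that keeps its methyl group, and the five atoms N8, C3, C4, C1 and C6 make up one ring, with the propyl group on C4. Each end of the dipole thus finds one end of the alkene: C6 is joined to C1, and C3 is joined to C4.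

The step drawn here, read from left to right, is a 1,3-dipolar cycloaddition of an azomethine ylide to an alkene. The transition state treated here is the endo one, and its reacting atoms form a ring of five atoms.

Energies are given in electronic energy at B3LYP-D3(BJ)/def2-SVP in the gas phase and a barrier is counted from the complex of the two partners, unless something else is named. Charges are IAO charges and bond orders are Wiberg bond orders in the IAO basis.

The atoms to look at are C6 with C1 and C3 with C4: at 24% of the stretch of the path in which the bonds change, the electronic energy at B3LYP-D3(BJ)/def2-SVP in the gas phase is 2.1 kcal/mol above the complex of the two partners, with C6-C1 at 2.59 Å (bond order 0.19), C3-C4 at 2.56 Å (0.19).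

Where on the path does the transition state lie? 31% of the stretch of the path in which the bonds change lies before the transition state. The climb to it comes out as a barrier of 2.3 kcal/mol at B3LYP-D3(BJ)/def2-SVP in the gas phase, in electronic energy, above the complex of the two partners. Beside it stands a barrier of 4.0 kcal/mol at ωB97M-V/def2-TZVP//B3LYP-D3(BJ)/def2-SVP in the gas phase, in electronic energy, above the complex of the two partners. The two forming bonds have made 22% of their change in bond order at the transition state, on average: by that measure (under 40% early, over 60% late) it is early; where it lies on the way, in per cent of the stretch, is another measure. At the transition state, C3-C4 and C6-C1 are about equally far along.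

Do C6-C1 and C3-C4 change together along the path, or does one of them come first? Along the path C3-C4 and C6-C1 change together. The midpoints of the two changes can be set side by side: C6-C1 is half changed at 53% of the stretch of the path in which the bonds change, and C3-C4 is half changed at 53% of that stretch.

Turning again to C6 with C1 and C3 with C4, at 96% of the stretch of the path in which the bonds change, the electronic energy at B3LYP-D3(BJ)/def2-SVP in the gas phase is 45.2 kcal/mol below the complex of the two partners, with C6-C1 at 1.74 Å (bond order 0.93), C3-C4 at 1.74 Å (0.91).

The path goes on beyond the point at 96% of that stretch: the energy there is still 15.3 kcal/mol above the minimum at the product end of the path. For the step as drawn, the calculation gives a reaction energy of -60.5 kcal/mol at B3LYP-D3(BJ)/def2-SVP in the gas phase, in electronic energy, between the minima at the two ends of the path.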